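The ring in which the bonds change, in `[CH:6]#[N+:9][NH-:5].CC(=O)c1ccc([C:2]#[C:3]C)cc1>>CC(=O)c1ccc(-[c:2]2[nH:5][n:9][cH:6][c:3]2C)cc1`, has five atoms at the saddle point: C6, N9, N5, C2 and C3. What has to be known before any number is worth asking for? First, which atoms are joined to which. On the left, C6, N9 and N5 stand in a chain in one partner. C2 and C3 are the two carbons of the triple bond in the other partner, with the acetyl-bearing benzene ring on C2 and the methyl group on C3. Two bonds form: C6-C3 and N5-C2. The step drawn here, read from left to right, is a 1,3-dipolar cycloaddition of a nitrile imine to an alkyne.

Two questions stay open. How high is the barrier? And how far does that number differ from one level to another? The saddle point and the minima on both sides were optimised at B3LYP-D3(BJ)/def2-SVP in the gas phase, and every other level here is a single point on those geometries. The level is B3LYP-D3(BJ)/def2-SVP in the gas phase, the energies are given in electronic energy and a barrier is counted from the complex of the two partners, unless something else is named. The calculation starts us off with a 13.7 kcal/mol barrier above the complex of the two partners, in electronic energy at B3LYP-D3(BJ)/def2-SVP in the gas phase. For the whole step it finds a reaction energy of -99.8 kcal/mol between the minima at the two ends of the path, in electronic energy at B3LYP-D3(BJ)/def2-SVP in the gas phase.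

One level yields one number, and a sceptic wants the next one. What does M06-2X/6-31G(d) say? On those geometries it yields a 14.4 kcal/mol barrier above the complex of the two partners, in electronic energy at M06-2X/6-31G(d)//B3LYP-D3(BJ)/def2-SVP in the gas phase. Between the two ends of the path it has a reaction energy of -106.8 kcal/mol between the minima at the two ends of the path, in electronic energy at M06-2X/6-31G(d)//B3LYP-D3(BJ)/def2-SVP in the gas phase. How far does that barrier stand from the starting figure? Going from B3LYP-D3(BJ)/def2-SVP to M06-2X/6-31G(d)//B3LYP-D3(BJ)/def2-SVP, in electronic energy in the gas phase, moves the barrier, counted from the complex of the two partners, by 0.7 kcal/mol: the two values count as about the same.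

What, then, of M06-2X/def2-TZVP, where the basis set is another one? Here the calculation returns a 16.1 kcal/mol barrier above the complex of the two partners, in electronic energy at M06-2X/def2-TZVP//B3LYP-D3(BJ)/def2-SVP in the gas phase. The two ends of the path are separated by a reaction energy of -100.1 kcal/mol between the minima at the two ends of the path, in electronic energy at M06-2X/def2-TZVP//B3LYP-D3(BJ)/def2-SVP in the gas phase. The same check is owed again. Going from B3LYP-D3(BJ)/def2-SVP to M06-2X/def2-TZVP//B3LYP-D3(BJ)/def2-SVP, in electronic energy in the gas phase, raises the barrier, counted from the complex of the two partners, by 2.4 kcal/mol.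

Now a different name altogether, beginning with ωB97X-D/def2-SVP: what does it make of this saddle point? The answer is a 15.9 kcal/mol barrier above the complex of the two partners, in electronic energy at ωB97X-D/def2-SVP//B3LYP-D3(BJ)/def2-SVP in the gas phase. The whole step comes to a reaction energy of -109.4 kcal/mol between the minima at the two ends of the path, in electronic energy at ωB97X-D/def2-SVP//B3LYP-D3(BJ)/def2-SVP in the gas phase. And the distance from the starting figure? Going from B3LYP-D3(BJ)/def2-SVP to ωB97X-D/def2-SVP//B3LYP-D3(BJ)/def2-SVP, in electronic energy in the gas phase, raises the barrier, counted from the complex of the two partners, by 2.2 kcal/mol.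

One level remains to be questioned, ωB97X-D/6-311+G(d,p). On the same geometries it brings a 15.6 kcal/mol barrier above the complex of the two partners, in electronic energy at ωB97X-D/6-311+G(d,p)//B3LYP-D3(BJ)/def2-SVP in the gas phase. For the full step it brings a reaction energy of -104.1 kcal/mol between the minima at the two ends of the path, in electronic energy at ωB97X-D/6-311+G(d,p)//B3LYP-D3(BJ)/def2-SVP in the gas phase. The last check runs as before. Going from B3LYP-D3(BJ)/def2-SVP to ωB97X-D/6-311+G(d,p)//B3LYP-D3(BJ)/def2-SVP, in electronic energy in the gas phase, raises the barrier, counted from the complex of the two partners, by 1.9 kcal/mol.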